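Let us begin at the reactant end of the path, with the left-hand structure on the board, and write the step out in full: `C[O:9][C:1][CH2:2]C1CCC1>>C[O:9]/[CH:1]=[CH:2]\C1CCC1`. The step drawn here, read from left to right, is a 1,2-shift of hydrogen in a singlet carbene. On the left we have `C[O:9][C:1][CH2:2]C1CCC1`, and we go through it atom by atom. C1 is the carbene carbon: it carries two neighbours, O9 and C2, and no hydrogen at all. O9 bears a methyl group, which gives us a methoxy group on C1. C2 is a carbon with two hydrogens, one of them named H2, and it also carries a four-membered ring, the cyclobutyl group. On the right we have `C[O:9]/[CH:1]=[CH:2]\C1CCC1`. Here C1 has three neighbours, O9, C2 and the former H2, and C2 keeps one hydrogen and the ring.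

Comparing the two sides, we count one bond that forms and one that breaks. H2-C1 is the new bond, H2-C2 is lost, and C2-C1 rises to a double bond. The atom that travels is H2, from C2 to its neighbour C1. The ring and the methyl group are drawn alike on both sides of the arrow.

We need two conventions on the board for what comes. The level is B3LYP-D3(BJ)/def2-SVP in the gas phase and the energies are given in electronic energy, unless something else is named; a barrier is counted from the minimum at the reactant end of the path. Bond orders are Wiberg bond orders in the IAO basis.

Our eyes go to H2 and to its two bonds, H2-C2 and H2-C1. 52% into the stretch of the path in which the bonds change, the electronic energy at B3LYP-D3(BJ)/def2-SVP in the gas phase stands at 20.7 kcal/mol above the minimum at the reactant end of the path; H2-C1 is 1.34 Å long (bond order 0.43), H2-C2 is 1.33 Å long (0.47).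

Where does the transition state lie? The transition state lies at 55% of the stretch of the path in which the bonds change. How much of the change in bond order have H2-C1 and H2-C2 made there? The two forming and breaking bonds have made 52% of their change in bond order at the transition state, on average: by that measure (under 40% early, over 60% late) it is central; where it lies on the way, in per cent of the stretch, is another measure. How high does that transition state stand? The calculation gives a barrier of 20.9 kcal/mol in electronic energy above the minimum at the reactant end of the path at B3LYP-D3(BJ)/def2-SVP in the gas phase, next to a barrier of 21.9 kcal/mol in electronic energy above the minimum at the reactant end of the path at ωB97M-V/def2-TZVP//B3LYP-D3(BJ)/def2-SVP in the gas phase. The path has a single stage.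

We stay with H2-C1 and H2-C2 as the path goes on toward the right-hand structure. 94% into the stretch of the path in which the bonds change, the electronic energy at B3LYP-D3(BJ)/def2-SVP in the gas phase stands at 1.8 kcal/mol below the minimum at the reactant end of the path; H2-C1 is 1.14 Å long (bond order 0.87), H2-C2 is 1.75 Å long (0.06). The point at 94% of that stretch is not the path's end: its energy stands 40.7 kcal/mol above the minimum at the product end of the path. The calculation finds a reaction energy in electronic energy between the minima at the two ends of the path at B3LYP-D3(BJ)/def2-SVP in the gas phase that comes to -42.5 kcal/mol.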